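`[RhH:3]<-1(<-[P](C2CCCCC2)(C2CCCCC2)C2CCCCC2)(<-[CH2:5]=[CH:4]1[C@H](c1ccc(cc1OC)OC)/C=C/c1ccccc1Br)(<-[C-]#[O+])<-[C-:1]#[O+]`

The organic partner is a terminal alkene, C4-C5, held side-on on Rh3 through both carbons; C4 carries a carbon that bears a dimethoxyphenyl ring and an alkenyl arm ending in a bromophenyl ring. The step reads `[RhH:3]<-1(<-[P](C2CCCCC2)(C2CCCCC2)C2CCCCC2)(<-[CH2:5]=[CH:4]1[C@H](c1ccc(cc1OC)OC)/C=C/c1ccccc1Br)(<-[C-]#[O+])<-[C-:1]#[O+]>>[Rh:3]([C@H:4]([CH3:5])[C@@H](/C=C/c1c(Br)cccc1)c1ccc(cc1OC)OC)(<-[P](C1CCCCC1)(C1CCCCC1)C1CCCCC1)(<-[C-]#[O+])<-[C-:1]#[O+]`. What happens here is an insertion of an alkene into a rhodium-hydrogen bond that gives the branched alkyl. Arrows in the drawing mark atoms through which ligands lend electrons to the metal, and arrows from neighbouring carbons stand for one side-on hold. In the starting complex Rh3 bears tricyclohexylphosphine and two carbon monoxide ligands, and H3 is bonded to the metal as well. By the drawing, C5-H3 forms, and Rh3-H3 and Rh3-C5 break. In the drawn end, Rh3 holds C4 alone, C5 has become a methyl group, and the phosphine and carbon monoxide ligands remain. The neural network potential OrbMol v2 produced the energies and coordinates. One arrangement of the ligands was computed. At the start the alkene lies across the line from Rh3 to H3, so its turn is part of the climb.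

A blind forecast came first; it was given a note on the starting form, the drawing and the kind of step, and no number. The forecaster pictured a crowded, saturated metal centre in which the alkene had to rotate until C5 neared H3, and it charged part of the barrier to that turn, as the metal's donation into the alkene weakened on rotation. The carbon monoxide ligands, strong acceptors, seemed to drain the metal and loosen the alkene, which helped the hydride migrate. Placing Rh3 on C4, beside the very large phosphine and the heavily substituted carbon, looked costly, though the tiny hydride kept the barrier moderate. For the overall energy, the forecaster weighed the new sigma bonds against a lost coordination site and a strained secondary alkyl, counted relief of crowding as partial compensation, and settled on a step slightly downhill. It also judged the saddle point early, with the metal-hydrogen bond stretched only a little and C5-H3 still long.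

The calculation supplies the numbers. OrbMol v2 was fitted to ωB97M-V/def2-TZVPD; a small network taught at this level on like steps corrected the electronic energies. Zero-point energy is left out of the electronic energies, and a hydrogen moves in this step. Counting starts at the first minimum, with gas-phase electronic energy. The path climbs over a barrier that comes to 15.6 kcal/mol. The path was traced from one starting conformer. The forecast of 13.0 kcal/mol for the barrier ended up 2.6 kcal/mol too low. Counted from the start, the final form is 1.4 kcal/mol lower. On end minus start the forecaster offered -2.0 kcal/mol, which is 0.6 kcal/mol too low.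

The transfer of H3 can be followed bond by bond. Rh3-H3 is 1.56 Å in the reactant form and 1.62 Å in the transition structure. The guess for Rh3-H3 at the transition state, 1.66 Å, proved 0.04 Å too long. C5-H3 passes from 1.59 Å at the saddle to 1.09 Å in the product form. For C5-H3 in the transition state the forecast was 1.70 Å, 0.11 Å too long. At the transition state Rh3-C5 comes to 2.25 Å, and Rh3-C4 reads 2.14 Å at the saddle. At the saddle point C4-C5 stands at 1.43 Å; it is 1.39 Å in the reactant form and 1.53 Å in the product form. The four centres are framed by two angles: the angle C4-Rh3-H3 measures 77° in the transition state, and the angle Rh3-H3-C5 measures 89° at the saddle. Among the spectator ligands, Rh3-C1 measures 1.90 Å at the saddle point, against 1.92 Å in the reactant form and 1.89 Å in the product form.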